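`CC(=O)[C:10]1=[CH:1][CH:4]=[C:5](C)[CH2:2][S:7](=O)(=O)[CH2:9]1`

I start at the sulfur. S7 carries two oxygens and is bonded to two ring carbons, C2 and C9, both methylene groups. C2 is joined to C5, and C5 bears a methyl group. C9 is joined to C10, and C10 bears an acetyl group. Between C5 and C10 stand C4 and C1. That closes a seven-membered ring: S7, C2, C5, C4, C1, C10, C9.

The step as drawn runs `CC(=O)[C:10]1=[CH:1][CH:4]=[C:5](C)[CH2:2][S:7](=O)(=O)[CH2:9]1>>CC(=O)[C:10](/[CH:1]=[CH:4]\[C:5](C)=[CH2:2])=[CH2:9].O=[S:7]=O`.

As drawn, from left to right, this step is a cheletropic loss of sulfur dioxide from a 2,7-dihydrothiepine 1,1-dioxide to a hexa-1,3,5-triene whose middle double bond is cis along the chain.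

I read off what must change. C2-S7 breaks. C9-S7 breaks. S7 leaves with its two oxygens as `O=S=O`. C2-C5 rises to a double bond, C4-C1 rises to a double bond, and C10-C9 rises to a double bond. C5-C4 drops to a single bond, and C1-C10 drops to a single bond. The six carbons stay on as an open chain, with the methyl group still on C5 and the acetyl group still on C10.

Two questions are open. How high is the barrier to this loss? And how far does that number differ from level to level? The saddle point and the minima on both sides were optimised at B3LYP-D3(BJ)/def2-SVP. On those geometries, M06-2X/6-311+G(d,p) and then M06-2X/def2-TZVP are single points. Read every energy as electronic energy at B3LYP-D3(BJ)/def2-SVP in the gas phase unless the sentence names something else, and every barrier as measured from the reactant at its lowest located minimum.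

I begin with the geometry's own level, where the calculation gives the step a barrier of 23.2 kcal/mol above the reactant at its lowest located minimum, in electronic energy at B3LYP-D3(BJ)/def2-SVP in the gas phase. I move to the first single point, and the step has a barrier of 32.6 kcal/mol above the reactant at its lowest located minimum, in electronic energy at M06-2X/6-311+G(d,p)//B3LYP-D3(BJ)/def2-SVP in the gas phase. The second single point assigns it a barrier of 36.2 kcal/mol above the reactant at its lowest located minimum, in electronic energy at M06-2X/def2-TZVP//B3LYP-D3(BJ)/def2-SVP in the gas phase.

Now the two sides of the step, in the same order of levels. The geometry's own level gives a 23.1 kcal/mol reaction energy between the separate, relaxed molecules of the two sides, in electronic energy at B3LYP-D3(BJ)/def2-SVP in the gas phase. The first single point gives a 25.7 kcal/mol reaction energy between the separate, relaxed molecules of the two sides, in electronic energy at M06-2X/6-311+G(d,p)//B3LYP-D3(BJ)/def2-SVP in the gas phase. The second gives a 27.8 kcal/mol reaction energy between the separate, relaxed molecules of the two sides, in electronic energy at M06-2X/def2-TZVP//B3LYP-D3(BJ)/def2-SVP in the gas phase.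

I return to the barrier and set each single point against the geometry's own level. From B3LYP-D3(BJ)/def2-SVP to M06-2X/6-311+G(d,p)//B3LYP-D3(BJ)/def2-SVP the barrier, counted from the reactant at its lowest located minimum, rises by 9.4 kcal/mol; both barriers are in electronic energy in the gas phase. For the second single point, from B3LYP-D3(BJ)/def2-SVP to M06-2X/def2-TZVP//B3LYP-D3(BJ)/def2-SVP the barrier, counted from the reactant at its lowest located minimum, rises by 13.0 kcal/mol; both barriers are in electronic energy in the gas phase.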